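The bonds to settle are those of `CC(C)O/C=[C:1]1/[CH2:6][C:7](=O)[O:3]1>>CC(C)OC=[C:1]=[CH2:6].O=[C:7]=[O:3]`: C6-C7 and O3-C1 break, and no bond forms between atoms that were apart. As drawn, from left to right, this step is a loss of carbon dioxide from a 4-alkylidene beta-lactone to an allene.

What is the reactant, atom by atom? `CC(C)O/C=[C:1]1/[CH2:6][C:7](=O)[O:3]1` holds a ring of four atoms, made up of C1, C6, C7 and O3. C7 is the carbonyl carbon of the lactone; it bears an unlabelled carbonyl oxygen and the ring oxygen O3. O3 links C7 to C1. C6 is a methylene carbon that stands between C1 and C7 and bears two hydrogens.

What sits at C1 beyond the ring? C1 has a double bond out of the ring to an unlabelled methine carbon. That carbon bears one hydrogen and an isopropoxy group, joined through the ether oxygen. This double bond is drawn double on both sides of the reaction, and the isopropoxy group stays where it is.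

Where does the ring divide? C6-C7 and O3-C1 lie opposite each other in the ring, so its four atoms part into two pairs: C1 with C6, and C7 with O3.

What becomes of each pair? C6-C1 rises to a double bond, and C7-O3 rises to a double bond. In the allene `[CH2:6]=[C:1]=COC(C)C`, C1 now bears two double bonds, one to the methine carbon and one to C6, which has become a methylene end. In carbon dioxide, `O=[C:7]=[O:3]`, C7 now bears two double bonds, one to O3 and one to the former carbonyl oxygen.

On geometries from B3LYP-D3(BJ)/def2-SVP throughout: electronic energies in the gas phase, with barriers from the reactant at its lowest located minimum. From B3LYP-D3(BJ)/def2-SVP to B3LYP-D3(BJ)/def2-TZVP this step's barrier goes from 47.5 kcal/mol to 44.7 kcal/mol: by -2.8 kcal/mol. For that change the class's median is -3.7 kcal/mol over 39 steps computed alike; eight of ten lie between -4.1 kcal/mol and -3.1 kcal/mol; this step lies over the upper end of that span. What to allow for on a next step of this class computed alike: 0.6 kcal/mol around the barrier at B3LYP-D3(BJ)/def2-SVP with the class's median added, as in eight of ten or more of these steps. For this step the sum did not come within the allowance: 43.8 kcal/mol, 0.9 kcal/mol from its barrier at B3LYP-D3(BJ)/def2-TZVP; taken as it is, the barrier at B3LYP-D3(BJ)/def2-SVP misses that at B3LYP-D3(BJ)/def2-TZVP by 2.8 kcal/mol; this step is one of the 39 steps counted. B3LYP-D3(BJ)/def2-TZVP puts this step's barrier too low: on the same geometries ωB97M-V/def2-TZVP gives 52.4 kcal/mol.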